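In `C/[C:6]([C:4]#N)=[N:1]/[CH:2]=[CH:5]\C` the imine carbon C6 bears a methyl group and the cyano group, whose carbon is C4. C6 is doubly bonded to N1, and N1 is singly bonded to C2. C2 is doubly bonded to C5, which carries a methyl group and a hydrogen. In the product `C[C-:6]=[N+:1]=[CH:2][CH:5](C)[C:4]#N` the cyano group sits on C5, C6 keeps its methyl group and is drawn with a formal negative charge, and N1 is drawn with a formal positive charge between two double bonds. As for the bonds, C5-C4 forms and C6-C4 breaks. C2-C5 drops to a single bond and C2-N1 rises to a double bond.

The forecaster reasoned that the cyano group could leave C6 with negative charge on C4. It reasoned that the backbone could take up the complementary positive charge. The forecaster pictured C5 as a plain alkene carbon that would attract the migrating group only once that charge had built up. Loosening at C6 was therefore expected to come before bond making at C5. The forecaster expected a single saddle point with no ion pair as a stop on the way, so the bonds should change in one sweep. The charge-separated product was thought to lie well above the reactant, so the saddle point should look like the product. The forecaster inferred the size of the barrier from these two features.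

Two conventions come before the walk along the path. For the energies, the level is B3LYP-D3(BJ)/def2-SVP in the gas phase and the energies are given in electronic energy, unless something else is named; a barrier is counted from the minimum at the reactant end of the path. For the bonds, bond orders are Wiberg bond orders in the IAO basis.

The place to look in the middle of the path is the cyano carbon between its two partners: at 51% of the stretch of the path in which the bonds change the electronic energy at B3LYP-D3(BJ)/def2-SVP in the gas phase is 45.3 kcal/mol above the minimum at the reactant end of the path, with C5-C4 at 1.66 Å (bond order 0.73), C6-C4 at 1.65 Å (0.82). C4 is here within bonding distance of both C5 and C6. The sequence of the two changes is settled by the calculation: the blind forecast that C6-C4 would change before C5-C4 along the path does not hold: along the path C5-C4 changes before C6-C4. A word on the shape of the path comes next. The forecast that the path would run in one stage holds: along the path the bonds change in one stage.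

The next question is where the summit stands. In the calculation, the transition state comes at 74% of the stretch of the path in which the bonds change. The blind forecast that the transition state would be late holds: judged by how far the bond changes have come, the transition state is late. The climb to the saddle point comes out as a 52.7 kcal/mol barrier in electronic energy above the minimum at the reactant end of the path at B3LYP-D3(BJ)/def2-SVP in the gas phase. A single-point energy on the same geometries yields a 56.8 kcal/mol barrier in electronic energy above the minimum at the reactant end of the path at ωB97M-V/def2-TZVP//B3LYP-D3(BJ)/def2-SVP in the gas phase. As for the height, the blind forecast of 45.0 kcal/mol for the barrier in electronic energy above the minimum at the reactant end of the path at B3LYP-D3(BJ)/def2-SVP in the gas phase came out 7.7 kcal/mol too low.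

Beyond the summit, what remains to look at is the old contact between C4 and C6 and the new bond at C5. Close to the product end, at 97% of the stretch of the path in which the bonds change the electronic energy at B3LYP-D3(BJ)/def2-SVP in the gas phase is 45.8 kcal/mol above the minimum at the reactant end of the path, with C5-C4 at 1.50 Å (bond order 1.00), C6-C4 at 2.37 Å (0.10).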